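`COc1ccc([C:8]#[N+:1][CH2-:4])cc1.CO[CH:9]=[CH2:2]`

Two bonds have to be made, C8-C2 and C4-C9, in `COc1ccc([C:8]#[N+:1][CH2-:4])cc1.CO[CH:9]=[CH2:2]>>COc1ccc([C:8]2=[N:1][CH2:4][C@@H:9](OC)[CH2:2]2)cc1`. The step drawn here, read from left to right, is a 1,3-dipolar cycloaddition of a nitrile ylide to an alkene. The nitrile ylide `[CH2-:4][N+:1]#[C:8]c1ccc(OC)cc1` is built on a chain of three atoms: C8, N1 and C4. C8 carries a benzene ring with a methoxy group para to the point of attachment, and a triple bond joins it to N1. N1 bears a formal positive charge and has no substituent beyond its two chain neighbours. C4 is a methylene carbon with two hydrogens and a formal negative charge. The two formal charges cancel, so the molecule is neutral overall. The partner `[CH2:2]=[CH:9]OC` is methyl vinyl ether, an alkene of two carbons. C2 is its unsubstituted end, with two hydrogens. C9 bears one hydrogen and the methoxy group, whose oxygen is bonded directly to the alkene carbon. The two ends of the chain, C8 and C4, take up the alkene, and N1 forms no new bond to it. C8-C2 forms at the unsubstituted alkene carbon, and C4-C9 forms at the carbon with the methoxy group. C2-C9 drops to a single bond. No atom is lost, and the product is an adduct of the two molecules. It holds a new five-membered ring of C8, N1, C4, C9 and C2, with a double bond between C8 and N1 and no formal charges. C8 keeps the aryl group, and C9 is now a stereocentre, drawn as one configuration. The geometries come from B3LYP-D3(BJ)/def2-SVP; the barriers, electronic energies in the gas phase, count from the separated molecules. 8.2 kcal/mol at B3LYP-D3(BJ)/def2-SVP, 11.5 kcal/mol at ωB97M-V/def2-TZVP: this step's barrier moves by +3.3 kcal/mol between the two. The class's own record, 102 steps computed alike: a median move of +2.7 kcal/mol, eight of ten from +2.2 kcal/mol to +3.2 kcal/mol: this step lies over the upper end of that span. Add the class's median to a barrier at B3LYP-D3(BJ)/def2-SVP: in eight of ten or more of these steps the sum lay within 0.5 kcal/mol of the barrier at ωB97M-V/def2-TZVP; on a next step of the class allow for as much. Held against this step: the sum, 10.9 kcal/mol, lies 0.6 kcal/mol from the barrier at ωB97M-V/def2-TZVP, 11.5 kcal/mol: outside the allowance.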